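I start from the drawing: `COC[C:1]#[N+:9][CH2-:7].CN(C)[C:2]#[N:8]>>COC[C:1]1=[N:9][CH2:7][N:8]=[C:2]1N(C)C`. C1 carries a methoxymethyl group and is bonded to N9. N9 bears the formal plus charge and links C1 to C7. C7 is a methylene end with the formal minus charge. In the second molecule, C2 carries a dimethylamino group and N8 is the terminal nitrogen of the cyano group. Two bonds form: C1-C2 and C7-N8. So a ring closes through C1, N9, C7, N8 and C2.

As drawn, from left to right, this step is a 1,3-dipolar cycloaddition of a nitrile ylide to a cyano group.

Now I set out what is open. How high is the barrier of this saddle point? Which kind of energy do I quote it in? From which zero do I count it?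

I fix one convention for now: unless something else is named, barriers are counted from the separated molecules and given in electronic energy, in the gas phase, at ωB97M-V/def2-TZVP//B3LYP-D3(BJ)/def2-SVP. On that convention the calculation gives a barrier of 8.4 kcal/mol above the separated molecules, in electronic energy at ωB97M-V/def2-TZVP//B3LYP-D3(BJ)/def2-SVP in the gas phase.

I walk through the kinds of energy, one at a time. I take zero-point energy next and write down a barrier of 10.0 kcal/mol above the separated molecules, in electronic energy with zero-point energy at ωB97M-V/def2-TZVP//B3LYP-D3(BJ)/def2-SVP in the gas phase. Enthalpy is my next stop, with a barrier of 9.4 kcal/mol above the separated molecules, in enthalpy at ωB97M-V/def2-TZVP//B3LYP-D3(BJ)/def2-SVP in the gas phase. Then comes free energy. The harmonic treatment brings me to a barrier of 22.9 kcal/mol above the separated molecules, in free energy (harmonic, 1 atm) at ωB97M-V/def2-TZVP//B3LYP-D3(BJ)/def2-SVP in the gas phase. I switch the low modes to the treatment after Grimme and note a barrier of 23.5 kcal/mol above the separated molecules, in free energy (low modes after Grimme, 1 atm) at ωB97M-V/def2-TZVP//B3LYP-D3(BJ)/def2-SVP in the gas phase.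

The standard state is the last item on my way. A standard state names the reference concentration at which every dissolved species is counted, so a free energy depends on that choice. With the standard state switched, the harmonic treatment stands at a barrier of 21.0 kcal/mol above the separated molecules, in free energy (harmonic, 1 M) at ωB97M-V/def2-TZVP//B3LYP-D3(BJ)/def2-SVP in the gas phase. The treatment after Grimme now stands at a barrier of 21.6 kcal/mol above the separated molecules, in free energy (low modes after Grimme, 1 M) at ωB97M-V/def2-TZVP//B3LYP-D3(BJ)/def2-SVP in the gas phase.

Next I turn to the zero itself. So far I have counted from the separated molecules. The two partners also form a complex, and that gives me a second starting point. Counting from it, I find a barrier of 15.2 kcal/mol above the complex of the two partners, in electronic energy at ωB97M-V/def2-TZVP//B3LYP-D3(BJ)/def2-SVP in the gas phase. For the free energy I write a barrier of 17.5 kcal/mol above the complex of the two partners, in free energy (low modes after Grimme, 1 M) at ωB97M-V/def2-TZVP//B3LYP-D3(BJ)/def2-SVP in the gas phase.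

How far apart do the two zeros lie? Counted from the complex of the two partners the barrier in electronic energy at B3LYP-D3(BJ)/def2-SVP in the gas phase is 9.5 kcal/mol higher than counted from the separated molecules. The depth of the complex is no sharp number here: in a double-zeta basis close partners borrow each other's basis functions, and that lowers both the complex and the transition state by a few kcal/mol against the separated molecules.

Where does the step lead? The path ends with a reaction energy of -59.9 kcal/mol between the minima at the two ends of the path, in electronic energy at B3LYP-D3(BJ)/def2-SVP in the gas phase. The same path shows a reaction energy of -64.7 kcal/mol between the minima at the two ends of the path, in electronic energy at ωB97M-V/def2-TZVP//B3LYP-D3(BJ)/def2-SVP in the gas phase.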